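Let us start with what stands on the board. The reactant `C[NH:4][C:1](=[O:9])[CH:5](N)[C:8]#N` is an amide: the carbonyl carbon C1 carries the oxygen O9, the nitrogen N4 with its methyl group and one hydrogen, and the carbon C5. C5 in turn holds an amino group, a hydrogen and the cyano carbon C8. The products are `N[CH:5]=[C:1]=[O:9]` and `C[NH:4][C:8]#N`.

We compare the two sides bond by bond. N4-C1 breaks and C5-C8 breaks, which cuts the molecule into two fragments. N4-C8 forms, so the cyano group ends up on the methylamino nitrogen. C5-C1, drawn single in the reactant, rises to a double bond in the fragment that keeps O9. The reacting atoms N4, C1, C5 and C8 form a ring of four atoms at the saddle point.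

Now we need energies, and we fix the convention: energies are given in electronic energy at B3LYP-D3(BJ)/def2-SVP in the gas phase, unless something else is named, and a barrier is counted from the minimum at the reactant end of the path. The saddle point and the minima on both sides are optimised there, and every other level is a single point on those geometries. How high is the climb, and where does the path end? The calculation gives a barrier in electronic energy above the minimum at the reactant end of the path at B3LYP-D3(BJ)/def2-SVP in the gas phase that comes to 82.1 kcal/mol. For the far end it gives a 42.2 kcal/mol reaction energy in electronic energy between the minima at the two ends of the path at B3LYP-D3(BJ)/def2-SVP in the gas phase.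

What does the dispersion term do to the barrier? We take it away and the calculation gives a barrier in electronic energy above the minimum at the reactant end of the path at B3LYP/def2-SVP//B3LYP-D3(BJ)/def2-SVP in the gas phase that comes to 83.0 kcal/mol. In the comparison, at B3LYP-D3(BJ)/def2-SVP, in electronic energy, the D3(BJ) dispersion term moves the barrier, counted from the minimum at the reactant end of the path, by 1.0 kcal/mol, which counts as about the same. The reaction energy is then a 41.8 kcal/mol reaction energy in electronic energy between the minima at the two ends of the path at B3LYP/def2-SVP//B3LYP-D3(BJ)/def2-SVP in the gas phase.

How much does the number move at the next two levels? The calculation gives a barrier in electronic energy above the minimum at the reactant end of the path at M06-2X/def2-TZVP//B3LYP-D3(BJ)/def2-SVP in the gas phase that comes to 85.8 kcal/mol. As for the shift, set against B3LYP-D3(BJ)/def2-SVP, M06-2X/def2-TZVP//B3LYP-D3(BJ)/def2-SVP raises the barrier, counted from the minimum at the reactant end of the path, by 3.7 kcal/mol, both in electronic energy in the gas phase. The two ends of the path are separated here by a 42.3 kcal/mol reaction energy in electronic energy between the minima at the two ends of the path at M06-2X/def2-TZVP//B3LYP-D3(BJ)/def2-SVP in the gas phase.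

For the remaining level the calculation gives a barrier in electronic energy above the minimum at the reactant end of the path at ωB97M-V/def2-TZVP//B3LYP-D3(BJ)/def2-SVP in the gas phase that comes to 86.3 kcal/mol. It comes with a 43.5 kcal/mol reaction energy in electronic energy between the minima at the two ends of the path at ωB97M-V/def2-TZVP//B3LYP-D3(BJ)/def2-SVP in the gas phase. As for the shift, set against B3LYP-D3(BJ)/def2-SVP, ωB97M-V/def2-TZVP//B3LYP-D3(BJ)/def2-SVP raises the barrier, counted from the minimum at the reactant end of the path, by 4.2 kcal/mol, both in electronic energy in the gas phase.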